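In `Cl[C:2]#[N+:5][O-:8]` the chlorine sits directly on C2, the carbon end of the dipole, and O8 is the oxygen end, with N5 between them. N5 carries the formal positive charge, O8 carries the formal negative charge, and a triple bond joins C2 to N5. In `C=CC(=O)[CH:7]=[CH2:4]` the reacting vinyl group has C7 bonded to the carbonyl carbon and C4 as its terminal methylene end, with a double bond between these two atoms. The second vinyl group stays as drawn in both products. The dipole thus has two different ends, the alkene has two different ends, and two pairings are possible.

On the path named substituted carbon at carbon, C2 bonds to C7, the carbon bearing the acyl group, and O8 bonds to C4: `Cl[C:2]#[N+:5][O-:8].C=CC(=O)[CH:7]=[CH2:4]>>C=CC(=O)[C@H:7]1[C:2](Cl)=[N:5][O:8][CH2:4]1`. On the path named substituted carbon at oxygen, the pairing is reversed, with C2-C4 and O8-C7 as the new bonds: `Cl[C:2]#[N+:5][O-:8].C=CC(=O)[CH:7]=[CH2:4]>>C=CC(=O)[C@H:7]1[O:8][N:5]=[C:2](Cl)[CH2:4]1`. The products are `C=CC(=O)[C@@H:7]1[CH2:4][O:8][N:5]=[C:2]1Cl` and `C=CC(=O)[C@@H:7]1[CH2:4][C:2](Cl)=[N:5][O:8]1` respectively. Each holds a five-membered ring of C2, N5, O8, C4 and C7, with the chlorine still on C2 and the acyl group still on C7. On both paths C4-C7 drops to a single bond and C2-N5 drops to a double bond. At each transition state the reacting atoms form a ring of five atoms, and the carbonyl group is s-cis to the reacting C4-C7 double bond.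

The forecaster reasoned that the substituted carbon at carbon path would bring the two substituted ends together. It argued that repulsion between the chlorine on C2 and the acyl group on C7 would raise that barrier. It thought that the electronic match would be poorer there, with the electron-rich oxygen end of the dipole sent to what it mistook for the less electron-poor terminus; C4, the β carbon of the enone, is in fact the more electron-poor one. The forecaster judged that the opposite pairing would let the dipole carbon meet the accessible terminus C4. The forecaster expected that the substituted carbon at oxygen path would have the lower barrier, and it guessed a definite size for the gap.

For the energies that follow, the level is ωB97M-V/def2-TZVP//B3LYP-D3(BJ)/def2-SVP in the gas phase and the energies are given in electronic energy, unless something else is named; a barrier is counted from the separated molecules. The blind forecast that the substituted carbon at oxygen path would have the lower barrier holds: the barrier in electronic energy above the separated molecules at ωB97M-V/def2-TZVP//B3LYP-D3(BJ)/def2-SVP in the gas phase on the substituted carbon at oxygen path, 5.2 kcal/mol, is lower than that on the substituted carbon at carbon path, 7.2 kcal/mol. On the size of the gap, the blind forecast of 3.0 kcal/mol for the gap by which the substituted carbon at oxygen path would lie below the other, both barriers taken in electronic energy above the separated molecules at ωB97M-V/def2-TZVP//B3LYP-D3(BJ)/def2-SVP in the gas phase, came out 1.0 kcal/mol too large, which counts as a hit.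

These barriers belong to two saddle points, each with its own pair of forming bonds. Before the question of how far those bonds have come, one convention is needed: by bond order is meant the Wiberg bond order in the IAO basis, at B3LYP-D3(BJ)/def2-SVP. The optimised structure on one side of the fork has 2.26 Å for C2-C4 and 2.51 Å for O8-C7 at the transition state of the substituted carbon at oxygen path. The other saddle point shows 2.34 Å for C2-C7 and 2.27 Å for O8-C4 at the transition state of the substituted carbon at carbon path. O8-C4 and C2-C7 are about equally far along at the transition state of the substituted carbon at carbon path. The transition state is early in both paths.

With both structures in view, the two paths can be set side by side. The substituted carbon at oxygen path is favoured over the substituted carbon at carbon path, of the paths computed, and the barrier in electronic energy above the separated molecules at ωB97M-V/def2-TZVP//B3LYP-D3(BJ)/def2-SVP in the gas phase of the substituted carbon at carbon path lies 2.0 kcal/mol above that of the substituted carbon at oxygen path.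

How far have the forming bonds come on each path? The mean share of their change in bond order that the two forming bonds have made at the transition state of the substituted carbon at oxygen path, 20%, and that at the transition state of the substituted carbon at carbon path, 24%, are about the same. How evenly do the two forming bonds share that change? The synchronicity at the transition state of the substituted carbon at carbon path, 0.95, is larger than that at the transition state of the substituted carbon at oxygen path, 0.75.

The two paths end in different products, and the reaction energy in electronic energy between the separate, relaxed molecules of the two sides at ωB97M-V/def2-TZVP//B3LYP-D3(BJ)/def2-SVP in the gas phase on the substituted carbon at oxygen path, -60.6 kcal/mol, is lower than that on the substituted carbon at carbon path, -57.5 kcal/mol. Another pair of barriers stands beside these: the barrier in electronic energy above the separated molecules at B3LYP-D3(BJ)/def2-SVP in the gas phase on the substituted carbon at carbon path, 2.4 kcal/mol, is higher than that on the substituted carbon at oxygen path, 0.4 kcal/mol.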